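A: The forecaster had the structures, the bonds that change, the level, the medium and the questions asked. It had no number from the calculation.

B: Then start from the drawing.

A: The step as drawn is `O=[S@:5](c1ccc(C(F)(F)F)cc1)[O:6][CH2:4][CH:3]=[CH2:2]>>O=[S@@:5](c1ccc(C(F)(F)F)cc1)([CH2:2][CH:3]=[CH2:4])=[O:6]`. The step drawn here, read from left to right, is a [2,3] rearrangement of an allyl sulfinate to an allyl sulfone.

B: Which bonds change?

A: C2-S5 forms and C4-O6 breaks. C2-C3 drops to a single bond, C3-C4 rises to a double bond, and O6-S5 rises to a double bond as well. The reacting atoms S5, O6, C4, C3 and C2 form a ring of five atoms at the transition state. The aryl ring on S5 carries the trifluoromethyl group.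

B: What did the forecaster make of all that?

A: It reasoned that a sulfone with two strong sulfur-oxygen bonds and a carbon-sulfur bond would be much more stable than the sulfinate ester. The forecaster concluded that the transition state should therefore come early.

B: And the two bonds at that point?

A: C4-O6 would be stretched only slightly. C2-S5 should still be long, well beyond a normal single bond.

B: What would set the height of the barrier?

A: The forecaster argued that the trifluoromethyl group should make the sulfur lone pair less nucleophilic. That should raise the barrier somewhat. The forecaster thought that the allyl fragment had no substituent to help with charge at C2 or C4. Folding the flexible chain into the ring should add to the free-energy barrier as well. From these points it guessed a figure for the barrier.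

B: Now the calculation. What is the footing for its energies?

A: The level is ωB97M-V/def2-TZVP//B3LYP-D3(BJ)/def2-SVP in the gas phase and the energies are given in free energy (low modes after Grimme, 1 M), unless something else is named; a barrier is counted from the minimum at the reactant end of the path.

B: How high is the climb?

A: Keeping the structures of the saddle point and of the minima on both sides as B3LYP-D3(BJ)/def2-SVP gave them, the barrier in free energy (low modes after Grimme, 1 M) above the minimum at the reactant end of the path in the gas phase is 33.5 kcal/mol at B3LYP-D3(BJ)/def2-SVP, 36.1 kcal/mol at M06-2X/def2-TZVP, 29.2 kcal/mol at PBE0-D3(BJ)/def2-TZVP, 37.7 kcal/mol at ωB97X-D/6-311+G(d,p) and 34.9 kcal/mol at ωB97M-V/def2-TZVP. The blind forecast of 29.0 kcal/mol for the barrier in free energy (low modes after Grimme, 1 M) above the minimum at the reactant end of the path at ωB97M-V/def2-TZVP//B3LYP-D3(BJ)/def2-SVP in the gas phase lies 5.9 kcal/mol under the calculated value.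

B: And the balance between the two ends?

A: The step closes with a reaction energy of -10.9 kcal/mol in free energy (low modes after Grimme, 1 M) between the minima at the two ends of the path at ωB97M-V/def2-TZVP//B3LYP-D3(BJ)/def2-SVP in the gas phase.

B: Now the breaking bond.

A: The path opens with a C4-O6 distance of 1.44 Å at the reactant end of the path and reaches a C4-O6 distance of 2.06 Å at the transition state. The forecast of 1.95 Å for C4-O6 is 0.11 Å shorter than the calculated value and counts as a hit.

B: The forming one?

A: The saddle point shows a C2-S5 distance of 2.52 Å. The forecast of 2.45 Å for C2-S5 is 0.07 Å shorter than the calculated value and counts as a hit. Next comes a C2-S5 distance of 1.84 Å at the product end of the path.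

B: Is there an intermediate between reactant and product?

A: The path has a single stage. The saddle point has a single imaginary frequency of 326i cm-1. C4-O6 makes up 83% of the stretching of the two forming and breaking bonds in the imaginary mode, and C2-S5 makes up 17% of the stretching of the two forming and breaking bonds in the imaginary mode. Bond orders are Wiberg bond orders in the IAO basis and charges are IAO charges, at B3LYP-D3(BJ)/def2-SVP.

B: Where does the charge move?

A: The calculation puts -0.57 e on O6 at the reactant end of the path and then -0.74 e on O6 at the transition state. Alongside it stand 1.24 e on S5 at the reactant end of the path and 1.45 e on S5 at the transition state.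

B: How far have the two bonds come?

A: The saddle point has C2-S5 with a bond order of 0.23 and C4-O6 with a bond order of 0.37. The allyl carbons show C3-C4 with a bond order of 1.42 and C2-C3 with a bond order of 1.51. C2-S5 stands at 31% of its change in bond order, and C4-O6 stands at 61% of its change in bond order. The two forming and breaking bonds have made 46% of their change in bond order on average, with a synchronicity of 0.67 at the transition state. Along the path C4-O6 changes before C2-S5.

B: And the look of the transition state?

A: The blind forecast that the transition state would be early does not hold: this is a central transition state.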